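`[H]/N=[C:6](\[O:1]C)[NH:3][C:2](=C)C`

Notes to self: C6 carries a methoxy group through O1 and an imine nitrogen, and N3 links it to C2, the central carbon of an isopropenyl group, in `[H]/N=[C:6](\[O:1]C)[NH:3][C:2](=C)C>>C=[C:2](C)[O:1]C.N=[C:6]=[NH:3]`. What changes in this step is this: a carbon-oxygen bond forms, a carbon-nitrogen bond breaks, a carbon-oxygen bond breaks and a carbon-nitrogen single bond becomes a double bond; the class of this step holds steps that start from one molecule, taken from two public data sets and computed anew, that share one pattern of such changes with it. In the steps of one class the same bonds change and the same ones share an atom; the members have at most 10 non-hydrogen atoms. The reactant is one open-chain molecule. C6 bears three heteroatoms: O1, N3 and the imine nitrogen, which carries one hydrogen. O1 is the methoxy oxygen, bonded to C6 and to its methyl carbon. N3 is a secondary nitrogen with one hydrogen and single bonds to C6 and C2. C2 is an alkene carbon, doubly bonded to a methylene end and also bearing a methyl group. Neither C2 nor C6 carries a hydrogen. O1 is three bonds away from C2 along the chain. In the step, the C6-O1 bond breaks, the C2-O1 bond forms, the N3-C2 bond breaks, and N3-C6 rises to a double bond. At the saddle point the reacting atoms O1, C2, N3 and C6 form a ring of four atoms. One molecule gives two: C2 now bears O1 in the enol ether `C=C(C)OC`, and C6 now bears its two nitrogens, each by a double bond, in the carbodiimide `N=C=N`. The two barriers are taken from the minimum at the reactant end of the path; one level serves throughout, B3LYP-D3(BJ)/def2-SVP in the gas phase, for geometries and harmonic frequencies too; in this class one molecule passes through the saddle point. At absolute zero the vibrations still hold energy, the zero-point energy; its change up to the saddle point corrects the electronic barrier. A correction of -3.7 kcal/mol leads from this step's barrier of 79.3 kcal/mol in electronic energy to 75.6 kcal/mol with zero-point energy. Among 134 steps of this class the correction runs from -4.0 kcal/mol to -2.3 kcal/mol in four cases of five, with -3.2 kcal/mol as its median; the step told here lies inside that range. On a further step of the class take 3.2 kcal/mol off the electronic barrier and keep a margin of 0.9 kcal/mol: that held in at least four of five counted steps. On this step the rule predicts 76.1 kcal/mol, the calculation finds 75.6 kcal/mol, 0.5 kcal/mol away, inside the margin.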